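`O=[S:3]1(=O)[CH2:6][C:1](c2ccccc2F)=[C:2](C(F)(F)F)[CH2:4]1`

Two oxygens sit on sulfur S3, and its neighbours in the ring are the methylene carbons C6 and C4. Next to C6 stands C1, which bears a phenyl ring with a fluorine ortho to the link. Next to C4 stands C2, which bears the trifluoromethyl group. A double bond joins C1 and C2. The ring as drawn has five members.

What does the step do to these atoms? With its labels, the reaction is `O=[S:3]1(=O)[CH2:6][C:1](c2ccccc2F)=[C:2](C(F)(F)F)[CH2:4]1>>O=[S:3]=O.Fc1ccccc1[C:1](=[CH2:6])[C:2](C(F)(F)F)=[CH2:4]`. The step drawn here, read from left to right, is a cheletropic loss of sulfur dioxide from a 3-sulfolene to a diene. C6-S3 breaks and C4-S3 breaks. C6-C1 rises to a double bond, C2-C4 rises to a double bond, and C1-C2 drops to a single bond.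

On which geometries do the energies stand? The saddle point and the minima on both sides were optimised at B3LYP-D3(BJ)/def2-SVP, and each further level here is a single point on those geometries. Unless something else is named, an energy here is an electronic energy at B3LYP-D3(BJ)/def2-SVP in the gas phase, and a barrier is counted from the reactant at its lowest located minimum.

What does leaving the geometry's own level do to the barrier? Two single points keep the functional and exchange the basis set. Set against B3LYP-D3(BJ)/def2-SVP, B3LYP-D3(BJ)/6-31G(d)//B3LYP-D3(BJ)/def2-SVP raises the barrier, counted from the reactant at its lowest located minimum, by 3.6 kcal/mol, both in electronic energy in the gas phase. Set against B3LYP-D3(BJ)/def2-SVP, B3LYP-D3(BJ)/def2-TZVP//B3LYP-D3(BJ)/def2-SVP raises the barrier, counted from the reactant at its lowest located minimum, by 6.1 kcal/mol, both in electronic energy in the gas phase. The next pair use another functional, each with its own basis set. Set against B3LYP-D3(BJ)/def2-SVP, M06-2X/6-31G(d)//B3LYP-D3(BJ)/def2-SVP raises the barrier, counted from the reactant at its lowest located minimum, by 10.2 kcal/mol, both in electronic energy in the gas phase. Set against B3LYP-D3(BJ)/def2-SVP, M06-2X/6-311+G(d,p)//B3LYP-D3(BJ)/def2-SVP raises the barrier, counted from the reactant at its lowest located minimum, by 8.1 kcal/mol, both in electronic energy in the gas phase. One level remains, with a third functional. Set against B3LYP-D3(BJ)/def2-SVP, ωB97X-D/def2-TZVP//B3LYP-D3(BJ)/def2-SVP raises the barrier, counted from the reactant at its lowest located minimum, by 14.7 kcal/mol, both in electronic energy in the gas phase.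

What, then, is the barrier itself at each level? The series opens with a barrier of 21.1 kcal/mol in electronic energy above the reactant at its lowest located minimum at B3LYP-D3(BJ)/def2-SVP in the gas phase. Next comes a barrier of 24.7 kcal/mol in electronic energy above the reactant at its lowest located minimum at B3LYP-D3(BJ)/6-31G(d)//B3LYP-D3(BJ)/def2-SVP in the gas phase. The basis set of the second single point brings a barrier of 27.2 kcal/mol in electronic energy above the reactant at its lowest located minimum at B3LYP-D3(BJ)/def2-TZVP//B3LYP-D3(BJ)/def2-SVP in the gas phase. The step then shows a barrier of 31.3 kcal/mol in electronic energy above the reactant at its lowest located minimum at M06-2X/6-31G(d)//B3LYP-D3(BJ)/def2-SVP in the gas phase. Beside it stands a barrier of 29.2 kcal/mol in electronic energy above the reactant at its lowest located minimum at M06-2X/6-311+G(d,p)//B3LYP-D3(BJ)/def2-SVP in the gas phase. The remaining level assigns a barrier of 35.8 kcal/mol in electronic energy above the reactant at its lowest located minimum at ωB97X-D/def2-TZVP//B3LYP-D3(BJ)/def2-SVP in the gas phase.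

One question stays open: where do the two sides of the step lie relative to each other? The series again opens at the geometry's level, with a reaction energy in electronic energy between the separate, relaxed molecules of the two sides at B3LYP-D3(BJ)/def2-SVP in the gas phase that comes to 8.8 kcal/mol. Next comes a reaction energy in electronic energy between the separate, relaxed molecules of the two sides at B3LYP-D3(BJ)/6-31G(d)//B3LYP-D3(BJ)/def2-SVP in the gas phase that comes to 12.8 kcal/mol. The step then has a reaction energy in electronic energy between the separate, relaxed molecules of the two sides at B3LYP-D3(BJ)/def2-TZVP//B3LYP-D3(BJ)/def2-SVP in the gas phase that comes to 13.3 kcal/mol. The following entry is a reaction energy in electronic energy between the separate, relaxed molecules of the two sides at M06-2X/6-31G(d)//B3LYP-D3(BJ)/def2-SVP in the gas phase that comes to 15.6 kcal/mol. Beside it stands a reaction energy in electronic energy between the separate, relaxed molecules of the two sides at M06-2X/6-311+G(d,p)//B3LYP-D3(BJ)/def2-SVP in the gas phase that comes to 12.5 kcal/mol. The remaining level assigns a reaction energy in electronic energy between the separate, relaxed molecules of the two sides at ωB97X-D/def2-TZVP//B3LYP-D3(BJ)/def2-SVP in the gas phase that comes to 17.8 kcal/mol.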